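What happens, bond by bond, when `C[c:9]1[n:1][n:11][cH:10][n:3][n:6]1` meets `[CH2:5]=[CH:7]N(C)C`, and how high is the climb?

Let us start with what the drawings show, since that needs no computer at all. The first molecule is a six-membered ring holding four nitrogen atoms and two carbon atoms. In the labels of the reaction, C9 carries a methyl group and C10 carries a hydrogen. N1 and N6 stand next to C9, and N11 and N3 stand next to C10. The second molecule has one carbon-carbon double bond, C7-C5. C7 carries a dimethylamino group and a hydrogen, and C5 is a methylene end. Written with all its labels, the step is `C[c:9]1[n:1][n:11][cH:10][n:3][n:6]1.CN(C)[CH:7]=[CH2:5]>>CN(C)[C@H:7]1[C@:9]2(C)[N:1]=[N:11][C@@H:10]([N:3]=[N:6]2)[CH2:5]1`.

The step drawn here, read from left to right, is a Diels-Alder reaction of an azine with an alkene.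

Now compare the two ends of the arrow. Two bonds form, C9-C7 and C10-C5. In the drawn product C9 still carries its methyl group and is bonded to C7, N1 and N6. C10 still carries its hydrogen and is bonded to C5, N11 and N3. C7 and C5 therefore make a bridge between the two ring carbons. C7-C5 drops to a single bond. N1-N11 rises to a double bond, and N6-N3 rises to a double bond.

Here is what a forecaster expected from the drawings alone. The forecaster reasoned that the dimethylamino group would push electron density onto C5. It reasoned that C5 would be the nucleophilic end of the double bond. The forecaster thought that C7 would be the less nucleophilic end. The forecaster thought that C10 would be the more electrophilic ring carbon because it had no methyl group. The forecaster concluded that C10-C5 would form ahead of C9-C7. It expected one stage through one transition state, with C9-C7 closing behind C10-C5. The forecaster judged that the polarization between the partners would be strong, so the barrier above their complex should be low. It expected an early transition state because two new carbon-carbon bonds would make the step strongly exothermic.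

With that in mind, we can walk along the path, and two conventions come along with us. From here on, energies are given in electronic energy at B3LYP-D3(BJ)/def2-SVP in the gas phase, unless something else is named, and a barrier is counted from the complex of the two partners. Also, the bond orders are of Wiberg's kind, in the IAO basis.

The things to look at are the two new bonds, C9-C7 and C10-C5: how long each one is, and what bond order each one has.

25% into the stretch of the path in which the bonds change, the electronic energy at B3LYP-D3(BJ)/def2-SVP in the gas phase stands at 10.7 kcal/mol above the complex of the two partners; C9-C7 is 2.75 Å long (bond order 0.08), C10-C5 is 2.10 Å long (0.34).

Next, where on the path does the top of the climb stand? The transition state lies at 35% of the stretch of the path in which the bonds change. As for where that places it, the blind forecast that the transition state would be early holds: judged by how far the bond changes have come, the transition state is early.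

And how high is that top? This climb comes out as a 12.4 kcal/mol barrier in electronic energy above the complex of the two partners at B3LYP-D3(BJ)/def2-SVP in the gas phase. Beside it stands a 16.7 kcal/mol barrier in electronic energy above the complex of the two partners at ωB97M-V/def2-TZVP//B3LYP-D3(BJ)/def2-SVP in the gas phase.

The blind forecast of 13.0 kcal/mol for the barrier in electronic energy above the complex of the two partners at B3LYP-D3(BJ)/def2-SVP in the gas phase was 0.6 kcal/mol too high, which counts as a hit.

Now a question you should always ask of two new bonds: do they change together, or one after the other? A handy measure is the place on the path where each bond has gone through the middle of its change. C10-C5 is half changed at 32% of the stretch of the path in which the bonds change, and C9-C7 is half changed at 76% of that stretch. On the sequence of the two new bonds, the blind forecast that C10-C5 would change before C9-C7 along the path holds: along the path C9-C7 lags behind C10-C5.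

How many stages does the path have?

The forecast that the path would run in one stage holds: the path has a single stage.

Let us go on down the far side of the saddle and look at the same two labels once more, with an eye on C9-C7 in particular.

98% into the stretch of the path in which the bonds change, the electronic energy at B3LYP-D3(BJ)/def2-SVP in the gas phase stands at 3.2 kcal/mol above the complex of the two partners; C9-C7 is 1.74 Å long (bond order 0.77), C10-C5 is 1.56 Å long (0.93).

Note carefully that at 98% of that stretch the path is not yet at its end: the energy there lies 9.7 kcal/mol above the minimum at the product end of the path.

The calculation gives a -6.5 kcal/mol reaction energy in electronic energy between the minima at the two ends of the path at B3LYP-D3(BJ)/def2-SVP in the gas phase. For steps of this kind the more reliable ωB97M-V/def2-TZVP puts the reaction energy about 6 kcal/mol lower than B3LYP-D3(BJ)/def2-SVP does, which would make it about -12 kcal/mol for this step.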